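`C/[N:4]=[C:9](\N)[CH:2](O)[C:3]#N>>C[N:4]([C:3]#N)/[C:9](N)=[CH:2]\O` The reactant is an N-methyl amidine whose central carbon carries an amino group and a carbinol carbon; that carbinol carbon holds a hydroxyl group and a cyano group. In the product the cyano group sits on the methylated nitrogen, next to an enol. N4-C3 forms and C2-C3 breaks, and the reacting atoms close a ring of four atoms at the transition state.

The IAO charges on the labelled atoms, at B3LYP-D3(BJ)/def2-SVP, in e, each at the reactant end of the path, at the transition state and at the product end: C3 0.12, 0.14, 0.19; C2 0.05, -0.11, 0.00; C9 0.24, 0.28, 0.10; N4 -0.35, -0.12, -0.17. C2 is the carbinol carbon, bonded to the hydroxyl oxygen, to the cyano carbon and to the amidine carbon, and C2 is more negative at the transition state than at either end of the path: by 0.16 e than at the reactant end, by 0.11 e than at the product end. N4 is the imine nitrogen of the amidine, the one that bears the methyl group and receives the cyano carbon; among the labelled atoms N4 has become more positive by 0.23 e on the way to the transition state, more than any other.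

Once more in the order reactant end of the path, transition state, product end, the bonds that change have these Wiberg orders (IAO basis, at B3LYP-D3(BJ)/def2-SVP): N4-C3 0.01, 0.93, 1.21; C2-C3 1.01, 0.47, 0.01; C2-C9 0.93, 1.11, 1.70; C9-N4 1.76, 1.32, 0.98. The cyano carbon C3 is the atom common to the bond made and the bond given up, and at the transition state N4-C3, which forms, has gone through 77% of its change in bond order, the most among the bonds that form or break, and C2-C3, which breaks, through 54%, the least. A synchronicity of 1 would mean that the bonds that form or break (N4-C3 and C2-C3) have all gone through the same share of their change in bond order at the transition state; it is 0.82, and the bonds that only change their order are not counted in it. The Wiberg orders of an atom's own changing bonds, summed at the reactant end of the path, then at the transition state, then at the product end: C2 (C2-C3 and C2-C9): 1.94, 1.58, 1.71, with its lowest value at the transition state; N4 (N4-C3 and C9-N4): 1.77, 2.25, 2.19, with a value at the transition state that is neither its lowest nor its highest by as much as 0.10. Where a labelled atom with two or more changing bonds is more negative at the transition state than at either end of the path, the sum of these bonds' orders is lowest at the transition state, by 0.10 or more against both ends, in 95 of every 100 such atoms in the steps computed for this set as this one was, neither lowest nor highest by that much in 5, and highest in 0; C2 belongs to the 95 with the lowest sum at the transition state. For this migration of the cyano group from carbon to nitrogen the calculation finds a barrier in electronic energy above the minimum at the reactant end of the path at ωB97M-V/def2-TZVP//B3LYP-D3(BJ)/def2-SVP in the gas phase that comes to 62.7 kcal/mol.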